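What can be read off the drawing? The reaction `C/[N+:4]([CH2-:2])=[CH:5]\c1ccc(F)cc1.Cl[C:1]#[CH:3]>>C[N:4]1[CH2:2][CH:3]=[C:1](Cl)[C@H:5]1c1ccc(F)cc1` joins the ylide `[CH2-:2]/[N+:4](C)=[CH:5]/c1ccc(F)cc1` to chloroacetylene, `[CH:3]#[C:1]Cl`. C2 and C5 are the two reacting carbons on N4. C2 is a bare methylene end, and C5 bears the 4-fluorophenyl group. The second member, `[CH2-:2]/[N+:4](C)=[CH:5]/[C:9](C)=O`, has an acetyl group in that place and differs in nothing else. The varied group therefore sits directly on an atom that gains a bond. Two bonds form, C5-C1 and C2-C3, and the product `CN1CC=C(Cl)[C@H]1c1ccc(F)cc1` holds a five-membered ring.

What might such a change do? The forecaster reasoned that the height of the ylide's filled frontier orbital would govern the barrier. The 4-fluorophenyl group was expected to conjugate weakly with the ylide and leave it reactive. The acetyl group was expected to pull charge onto its oxygen and stabilize the reactant ylide. The forecaster argued that this stabilization would be paid back at the transition state. The forecaster concluded that the 4-fluorophenyl member would have the lower barrier, and it guessed a size for the gap.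

What follows is electronic energy at ωB97M-V/def2-TZVP on geometries from B3LYP-D3(BJ)/def2-SVP in the gas phase, with each barrier counted from the separated molecules, wherever nothing else is named. The blind forecast that the 4-fluorophenyl member would have the lower barrier holds: the barrier in electronic energy above the separated molecules at ωB97M-V/def2-TZVP//B3LYP-D3(BJ)/def2-SVP in the gas phase for the acetyl member, 4.5 kcal/mol, is higher than that for the 4-fluorophenyl member, -1.7 kcal/mol. On the size of the difference, the blind forecast of 3.0 kcal/mol for the gap by which the 4-fluorophenyl member would lie below the other, both barriers taken in electronic energy above the separated molecules at ωB97M-V/def2-TZVP//B3LYP-D3(BJ)/def2-SVP in the gas phase, came out 3.2 kcal/mol too small. What, then, does the one change do to the barrier? The barrier in electronic energy above the separated molecules at ωB97M-V/def2-TZVP//B3LYP-D3(BJ)/def2-SVP in the gas phase of the 4-fluorophenyl member lies 6.2 kcal/mol below that of the acetyl member.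

A single energy difference says nothing about geometry, so the saddle points have to be examined. Bond orders are Wiberg bond orders in the IAO basis and charges are IAO charges, at B3LYP-D3(BJ)/def2-SVP. Start at C5, the atom that bears the group. How long is C5-C1 in each member? The optimised structures have a C5-C1 distance of 2.58 Å at the transition state of the 4-fluorophenyl member and a C5-C1 distance of 2.55 Å at the transition state of the acetyl member. And what of C2-C3, at the other end of the ylide? C2-C3 at the transition state of the acetyl member, 2.40 Å, is shorter than that bond at the transition state of the 4-fluorophenyl member, 2.57 Å. Do these distances tell which bond has come further within a member? At the transition state of the acetyl member, C2-C3 and C5-C1 are about equally far along, and C2-C3 and C5-C1 are about equally far along at the transition state of the 4-fluorophenyl member. How far along the path do these saddle points stand? The transition state is early in both members.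

Where does each path end? The reaction energy in electronic energy between the separate, relaxed molecules of the two sides at ωB97M-V/def2-TZVP//B3LYP-D3(BJ)/def2-SVP in the gas phase for the acetyl member, -80.2 kcal/mol, is higher than that for the 4-fluorophenyl member, -97.6 kcal/mol.

That leaves the charges on the reacting carbons. The two members are about the same in the charge on C1 and the charge on C3, all at the transition state. At the substituted end, the charge on C5 at the transition state of the acetyl member, -0.19 e, is more negative than that at the transition state of the 4-fluorophenyl member, -0.14 e. At the methylene end, the charge on C2 at the transition state of the 4-fluorophenyl member, -0.29 e, is more negative than that at the transition state of the acetyl member, -0.22 e.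

Does the charge on C2 go along with the barrier here?

In this pair the lower barrier in electronic energy above the separated molecules at ωB97M-V/def2-TZVP//B3LYP-D3(BJ)/def2-SVP in the gas phase goes with the more negative charge on C2 at the transition state.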